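Which bonds are made and which are changed in the step `O=C1CC[N+:6](=[CH2:7])[N-:8]1.C[C:1]#[C:9]c1ccccn1>>C[C:1]1=[C:9](c2ccccn2)[N:8]2C(=O)CC[N:6]2[CH2:7]1`, and what barrier does the calculation give it? As drawn, from left to right, this step is a 1,3-dipolar cycloaddition of an azomethine imine to an alkyne. Two bonds have to be made, C7-C1 and N8-C9. Neither of the two drawn bonds that change is broken: C7-N6 drops to a single bond, and C1-C9 changes from triple to double. The azomethine imine is a five-membered ring of a carbonyl carbon, two methylene carbons, N6 and N8. N6 carries the positive formal charge and a double bond to the exocyclic methylene carbon C7. N8 carries the negative formal charge and is bonded to N6 and to the carbonyl carbon. The alkyne has two different ends: C1 bears a methyl group, and C9 bears a pyridine ring through the ring carbon next to the pyridine nitrogen. As drawn, the methylene end C7 meets the methyl-bearing C1, and N8 meets the pyridine-bearing C9. The product is neutral as drawn, with N6 and N8 free of formal charge. Its new five-membered ring, made up of C7, C1, C9, N8 and N6, shares N6 and N8 with the original ring, and C7 is now a ring methylene carbon. Geometries from B3LYP-D3(BJ)/def2-SVP; on them electronic energies in the gas phase, barriers from the separated molecules. -10.7 kcal/mol: by so much this step's barrier moves from B3LYP/def2-SVP, 14.8 kcal/mol, to B3LYP-D3(BJ)/def2-SVP, 4.1 kcal/mol. Of its class 392 steps are computed alike: for them that move has a median of -8.6 kcal/mol, and eight of ten lie between -10.1 kcal/mol and -7.3 kcal/mol: this step lies under the lower end of that span. On a next step computed alike the B3LYP/def2-SVP barrier and the class's median together estimate the barrier that B3LYP-D3(BJ)/def2-SVP would give, allowance 1.5 kcal/mol: it held in eight of ten or more of these steps. By themselves this step's two barriers differ by 10.7 kcal/mol; after the median is added the sum, 6.2 kcal/mol, stands 2.1 kcal/mol away, outside the allowance. This step is itself among the 392 steps counted.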